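Reactant end of the path, read the structures first: two partners, `[F:9][C:6][F:2]` and `CCC(C)(C)[C:1]#[CH:4]`. The step as drawn: `[F:9][C:6][F:2].CCC(C)(C)[C:1]#[CH:4]>>CCC(C)(C)[C:1]1=[CH:4][C@:6]1([F:9])[F:2]`. The step drawn here, read from left to right, is an addition of a singlet carbene to an alkyne (a cyclopropene forms).

Left side. C6 is a carbon with two substituents, F9 and F2, and nothing else on it. The other partner is a terminal alkyne: C4 carries the hydrogen, C1 carries a quaternary carbon, and that quaternary carbon bears two methyl groups and an ethyl group. C4 and C1 are joined by a triple bond as drawn. So the two alkyne carbons differ: one bears the hydrogen, the other the quaternary carbon.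

Right side. C6 is bonded to both C4 and C1, so a three-membered ring of C1, C4 and C6 closes. Two bonds form, C6-C4 and C6-C1, and both end on the same atom, C6. C4-C1 is drawn as a double bond, and it sits inside the ring. F9 and F2 both stay on C6 as drawn, the hydrogen stays on C4, and the quaternary carbon stays on C1. Nothing breaks in the drawing.

Three things to track along the path: the two distances from C6, their bond orders, and the energy. Unless something else is named, an energy here is an electronic energy at B3LYP-D3(BJ)/def2-SVP in the gas phase, and a barrier is counted from the complex of the two partners. Bond orders are Wiberg bond orders in the IAO basis and charges are IAO charges.

Start with the two distances from C6, to C4 and to C1. At 1% of the stretch of the path in which the bonds change the electronic energy at B3LYP-D3(BJ)/def2-SVP in the gas phase is 3.0 kcal/mol above the complex of the two partners, with C6-C4 at 2.85 Å (bond order 0.07), C6-C1 at 2.60 Å (0.07).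

Both new bonds end on C6, and the stretch in which they change holds a saddle point somewhere. Where does the transition state lie? The transition state comes at 41% of the stretch of the path in which the bonds change.

How high is that point above the complex? The climb comes out as an 8.7 kcal/mol barrier in electronic energy above the complex of the two partners at B3LYP-D3(BJ)/def2-SVP in the gas phase. Beside it stands a 14.0 kcal/mol barrier in electronic energy above the complex of the two partners at ωB97M-V/def2-TZVP//B3LYP-D3(BJ)/def2-SVP in the gas phase.

How far have the bond changes come at that point? Judged by how far the bond changes have come at the transition state, 36% on average (under 40% early, over 60% late), the transition state is early; the per cent of the stretch says where it lies on the way, which is another measure. The path has a single stage.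

Now the ring atoms again, C6 with C4 and with C1. What do C6-C4 and C6-C1 look like towards the end of the stretch? At 97% of the stretch of the path in which the bonds change the electronic energy at B3LYP-D3(BJ)/def2-SVP in the gas phase is 23.1 kcal/mol below the complex of the two partners, with C6-C4 at 1.75 Å (bond order 0.86), C6-C1 at 1.41 Å (1.05). At 97% of that stretch the path is not yet at its end: the energy there lies 30.8 kcal/mol above the minimum at the product end of the path. The calculation gives a reaction energy of -53.9 kcal/mol in electronic energy between the minima at the two ends of the path at B3LYP-D3(BJ)/def2-SVP in the gas phase.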